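Which bonds change in the step `COC[C:8]1=[CH:6][C@H:2]2[CH2:10][CH2:4][C@@H:1]1[C:9](C#N)=[C:5]2C#N>>COC[c:8]1[cH:6][cH:2][c:5](C#N)[c:9](C#N)[cH:1]1.[CH2:10]=[CH2:4]`, and what barrier does it have?

The step drawn here, read from left to right, is a retro-Diels-Alder loss of an alkene from a bicyclooctadiene to an arene.

In the reactant a methoxymethyl group sits on C8, and C8 is joined by a double bond to C6, which bears one hydrogen. Cyano groups sit on C9 and on C5, the two ends of the other double bond. C1 and C2 are the bridgehead carbons, each with one hydrogen: C1 stands next to C8 and C9, and C2 stands next to C6 and C5. Three bridges link these two bridgeheads. C8 and C6 make up one, C9 and C5 the second, and the two methylene carbons C4 and C10 the third, which carries no substituent. C4 is bonded to C1, C10 is bonded to C2, and a single bond joins C4 to C10. The two unsaturated bridges and the two bridgeheads make up a six-membered ring of C1, C8, C6, C2, C5 and C9.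

Two bonds break in this step, C2-C10 and C1-C4, and none forms. C4-C10 rises to a double bond, and C4 and C10, each with its two hydrogens, become ethene. The four ring bonds C2-C6, C2-C5, C8-C1 and C1-C9, single as drawn in the reactant, and the double bonds C6-C8 and C9-C5 all become bonds of the arene ring. The methoxymethyl and cyano groups keep all their bonds, and every hydrogen stays on its carbon. New in the second product is that arene ring, in which C1, C2 and C6 each bear one hydrogen, C8 bears the methoxymethyl group, and the neighbours C5 and C9 bear the cyano groups.

In this class one molecule passes through the saddle point; level, geometries and harmonic frequencies: B3LYP-D3(BJ)/def2-SVP; an ideal gas, 298.15 K, 1 atm; barriers count from the reactant at its lowest located minimum.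

The Gibbs free energy of activation is the electronic barrier plus the changes in zero-point energy and thermal enthalpy, plus the entropy term, which is minus the temperature times the change in entropy.

31.4 kcal/mol in electronic energy, 28.0 kcal/mol in free energy: a correction of -3.4 kcal/mol.

One molecule keeps its translation and nearly all its rotation: the entropy term alone comes to -0.8 kcal/mol.

In the 113 reactions counted for this class the median correction is -3.0 kcal/mol, four in five from -3.4 kcal/mol to -2.7 kcal/mol; here it lies at the lower end of that range.

For a further reaction of the class: its electronic barrier less 3.0 kcal/mol, margin 0.4 kcal/mol: enough in at least four of five counted reactions.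

For this reaction the median correction gives 28.4 kcal/mol, the computed barrier 28.0 kcal/mol: a gap of 0.4 kcal/mol, inside the margin.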